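Two bonds have to break in `C[C:8]1=[C:9](c2c(F)c(F)c(F)c(F)c2F)[C@@H:3]2CC[C@H:1]1[C:2]2=[O:4]>>C[C:8]1=[CH:1]CC[CH:3]=[C:9]1c1c(F)c(F)c(F)c(F)c1F.[C-:2]#[O+:4]`: C3-C2 and C1-C2. Both end at the carbonyl carbon C2, and when both break, C2 and O4 leave as carbon monoxide, `[C-]#[O+]`. No bond forms between atoms that stood apart in the reactant: every other change in the drawn structures is a change of bond order among atoms already joined.

Read the reactant, `C[C:8]1=[C:9](c2c(F)c(F)c(F)c(F)c2F)[C@@H:3]2CC[C@H:1]1[C:2]2=[O:4]`, outward from C2. C2 is double-bonded to O4 and single-bonded to C1 and C3, and C1 and C3 are the two bridgeheads of a bicyclic skeleton of seven carbons. Three bridges join them: C2 by itself, a chain of two methylene carbons, and the alkene carbons C8 and C9, with C8 attached to C1 and C9 attached to C3. C8 carries the methyl group, C9 carries the pentafluorophenyl group, and each bridgehead carries one hydrogen. Leave out the C2 bridge, and C1, C8, C9, C3 and the two methylene carbons make up a six-membered ring, the ring of the product `CC1=CCCC=C1c1c(F)c(F)c(F)c(F)c1F`.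

Now count the bonds around that ring. C1 parts with C2, and C8-C1 rises to a double bond. C3 parts with C2 on the other side, and C3-C9 rises to a double bond. C8 and C9 each now carry one of these double bonds, so C9-C8 drops to a single bond. The two double bonds of the product stand on either side of C9-C8, and the methyl and pentafluorophenyl groups stay on their carbons. C2-O4 is double in the reactant and triple in carbon monoxide. Six bonds therefore change in this one step, two of them breaking and four changing order. The drawn structures name these bonds and leave the height of the barrier between the two ends open. How high is it?

Energies are electronic, at B3LYP-D3(BJ)/def2-SVP; the barrier is counted from the minimum at the reactant end of the path; each number in a solvent rests on single points at the gas-phase geometries and is set against the gas phase; 0.5 kcal/mol or less counts as about the same. The calculation gives a barrier of 37.3 kcal/mol in the gas phase. The conductor-like model raises the barrier by 1.8 kcal/mol in acetonitrile and raises it by 1.0 kcal/mol in toluene. SMD raises the barrier by 3.0 kcal/mol in acetonitrile and raises it by 2.3 kcal/mol in toluene. Between the conductor-like model and SMD the barrier differs most for toluene: by 1.3 kcal/mol, SMD's being the higher. The charges are IAO charges. The labelled atoms are the bridgehead carbons C1 and C3, the carbonyl carbon C2 with its oxygen O4, and the alkene carbons C8 and C9, and the bonds that change at them are C3-C2 and C1-C2, which break, C3-C9 and C8-C1, which rise to double bonds, C9-C8, which drops to a single bond, and C2-O4, which goes from double to triple. At the transition state the labelled atoms bear 0.47 e less charge, signs aside, than at the reactant end of the path. In every 100 steps computed alike whose labelled atoms bear over 0.10 e less charge, signs aside, at the transition state, acetonitrile in the conductor-like model lowers the barrier in 31, raises it in 34 and leaves it about the same in 35: this step belongs to the 34 with the higher barrier; in SMD acetonitrile raises this step's barrier.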